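Bonds to make and bonds to break, by label, start from the reaction as drawn: `[N-:3]=[N+:8]=[O:9].O=C1C=CC(=O)N1C[CH:5]=[CH2:2]>>O=C1C=CC(=O)N1C[C@@H:5]1[N:3]=[N:8][O:9][CH2:2]1`. The step drawn here, read from left to right, is a 1,3-dipolar cycloaddition of nitrous oxide to an alkene. Two bonds form, O9-C2 and N3-C5. Nothing breaks outright as drawn. O9-N8 drops to a single bond, and C2-C5 drops to a single bond. N3-N8 is drawn as a double bond on both sides of the arrow.

Now the partners, for my own later reference. Nitrous oxide is a chain of three atoms: N3 at one end, N8 in the middle, O9 at the other end. Both of its bonds are drawn double, with a formal negative charge on N3 and a formal positive charge on N8; O9 carries no formal charge. The two chain ends, N3 and O9, are the atoms that take up new bonds.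

The other molecule is an alkene on a tether. C5 and C2 share the double bond at the end of the chain. C2 is a methylene end with two hydrogens; C5 has one hydrogen and carries the substituent. That substituent is a methylene group attached to the ring nitrogen of a maleimide: a five-membered ring with a carbonyl group on each side of that nitrogen and a carbon-carbon double bond of its own. This ring carries no labels and appears unaltered in the product.

The pairing as drawn: the nitrogen end N3 goes with the substituted carbon C5, and the oxygen end O9 goes with the methylene end C2.

The product has one new five-membered ring, made of C5, N3, N8, O9 and C2, and it has no formal charges. C5 now bears N3, C2, its hydrogen and the tether, and it is drawn as a stereocentre. C2 bears O9, C5 and its two hydrogens.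

In this class two molecules meet at the saddle point; level, geometries and harmonic frequencies: B3LYP-D3(BJ)/def2-SVP, gas phase; both barriers count from the separated molecules. The energy that vibrations keep at absolute zero, the zero-point energy, differs between starting point and saddle point: that difference is added. 23.5 kcal/mol in electronic energy, 24.7 kcal/mol with zero-point energy: a correction of +1.2 kcal/mol. Four in five of 76 counted reactions of the class show a correction from +0.5 kcal/mol to +1.1 kcal/mol, median +0.8 kcal/mol. A margin of 0.3 kcal/mol around the electronic barrier plus 0.8 kcal/mol took in at least four in five of these reactions: keep it for a further reaction. Here: 23.5 kcal/mol plus 0.8 kcal/mol makes 24.3 kcal/mol, against 24.7 kcal/mol computed: 0.4 kcal/mol apart, outside the margin.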